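`O=[N+]([O-])c1cccc([N:1]=[N+:9]=[N-:4])c1.C[C:7]#[C:5]Br`

Note to self on the aryl azide and the bromoalkyne. Start with what sits at the reacting atoms. On the azide side, N1 carries the benzene ring, and that ring has a nitro group meta to the azide chain. N9 is the middle nitrogen, with the formal plus charge. N4 is the end nitrogen, with the formal minus charge and no substituent. On the alkyne side, C7 carries a methyl group, C5 carries bromine, and a triple bond joins the two carbons.

The reaction as drawn: `O=[N+]([O-])c1cccc([N:1]=[N+:9]=[N-:4])c1.C[C:7]#[C:5]Br>>C[c:7]1[n:1](-c2cccc([N+](=O)[O-])c2)[n:9][n:4][c:5]1Br`.

Now read the product. Both ends of the azide chain are bonded to the alkyne carbons, N1 to C7 and N4 to C5, so a ring closes. Count round it: N1, N9, N4, C5, C7. That makes five atoms, three nitrogens and two carbons, a triazole, and two new bonds have formed to make it. No atom leaves: the bromine stays on C5, the methyl group stays on C7 and the benzene ring stays on N1. The methyl group and the nitrophenyl group therefore stand on neighbouring ring atoms, while the bromine stands on the carbon next to N4. N9 and N4 carry no substituent in the ring. The formal charges on N9 and N4 are gone in the product as drawn, and the nitro group keeps its own pair.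

No structure was relaxed in a solvent: each number there rests on single points at the gas-phase geometries and is set against the gas phase; energies are electronic, at B3LYP-D3(BJ)/def2-SVP, the barrier counted from the complex of the two partners; 0.5 kcal/mol or less counts as about the same.

The calculation finds a barrier of 22.6 kcal/mol in the gas phase.

In the conductor-like model acetonitrile raises the barrier by 0.3 kcal/mol and toluene raises it by 0.2 kcal/mol: both count as about the same as in the gas phase.

In SMD acetonitrile lowers the barrier by 0.8 kcal/mol and toluene lowers it by 1.1 kcal/mol.

For toluene SMD leaves the barrier 1.3 kcal/mol below the conductor-like model's, the larger of the two gaps between the models.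

Charges are IAO charges.

The labelled atoms are N1, N9 and N4 of the azide chain and C7 and C5 of the alkyne; N1-C7 and N4-C5 are the new bonds, and N9-N4 and C7-C5 go down in bond order.

At the transition state the labelled atoms bear 0.27 e less charge, signs aside, than at the reactant end of the path.

In every 100 steps computed alike whose labelled atoms bear over 0.10 e less charge, signs aside, at the transition state, acetonitrile in the conductor-like model lowers the barrier in 31, raises it in 33 and leaves it about the same in 36: this step belongs to the 36 with about the same barrier; in SMD acetonitrile lowers this step's barrier.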